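Which bonds change in this step, and between which atoms? Start with the groups on the reacting atoms, as drawn in `CC(=O)OCC[S:6][O:5][CH2:8][C:7]#[CH:1]>>CC(=O)OCC[S@:6]([CH:1]=[C:7]=[CH2:8])=[O:5]`. The step drawn here, read from left to right, is a [2,3]-sigmatropic rearrangement of a propargylic sulfenate to an allenyl sulfoxide. On the left stands the sulfenate. Its sulfur, S6, has two single bonds, one to O5 and one to a two-carbon chain that ends in an acetate ester. O5 carries the propargyl unit through the methylene carbon C8. C8 is joined to C7, and C7 is triply bonded to C1, a terminal carbon with one hydrogen. On the right stands the allenyl sulfoxide. S6 bears O5, C1 and the ester chain, and the drawing gives S6 a defined configuration. C1, C7 and C8 make up the allene, with C7 in the middle, C1 carrying one hydrogen and C8 a methylene end with two. The new bond is C1-S6, which forms. C8-O5 breaks. O5-S6 rises to a double bond, and C7-C8 rises to a double bond. C1-C7, triple on the left, is drawn double on the right. At the transition state, S6, O5, C8, C7 and C1 make a ring of five atoms.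

The geometries come from B3LYP-D3(BJ)/def2-SVP and stay the same at both levels; by reaction energy is meant the difference between the reactant and the product, each at its lowest located minimum; the comparison is of electronic energies in the gas phase. This step's reaction energy reads 4.5 kcal/mol at B3LYP-D3(BJ)/def2-SVP and -7.4 kcal/mol at B3LYP-D3(BJ)/def2-TZVP; that is a shift of -11.9 kcal/mol; the reaction energy's sign turns between the two levels. For this class (89 counted steps), the median shift is -11.8 kcal/mol and eight of ten fall between -12.8 kcal/mol and -11.3 kcal/mol; among those counted, this step lies inside that span. For a further step of this class, its reaction energy at B3LYP-D3(BJ)/def2-SVP less 11.8 kcal/mol stands for the one at B3LYP-D3(BJ)/def2-TZVP, with a margin of 1.0 kcal/mol, that span's farthest reach from its median; what the margin covers is the shift's spread among the counted steps, not the error of either level. This step by the rule: 4.5 kcal/mol less 11.8 kcal/mol comes to -7.3 kcal/mol; the value computed at B3LYP-D3(BJ)/def2-TZVP is -7.4 kcal/mol; the difference, 0.1 kcal/mol, is inside the margin.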